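Question: what does "the barrier" mean for the addition of `O=[C:4]=[CH:3]Cl` to `C[C:1]1=[CH:8]C1`, and how does its value depend on the kind of energy quoted?

As drawn, C3 of the ketene carries a chlorine and a hydrogen, and C4 carries the oxygen. In the three-membered ring, C1 bears the methyl group and C8 a hydrogen. The new bonds C3-C8 and C4-C1 close a four-membered ketone ring in `C[C@]12C[C@H]1[C@H](Cl)C2=O`, and the three-membered ring stays.

The forecaster reasoned that the chlorine would make the ketene a stronger electrophile. It reasoned that the methyl group would support positive charge growing at C1. The forecaster argued above all that the distorted ring double bond should be weak, so that bending its carbons would cost next to nothing and the barrier should lie under that of an ordinary alkene. For the reaction energy, the forecaster thought that exchanging two pi bonds for two sigma bonds should release a great deal. The usual ring penalty of the product was expected to cancel against what the starting ring already pays.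

The convention comes before any value: barriers are counted from the separated molecules; unless something else is named they are given in electronic energy, in the gas phase, at ωB97M-V/def2-TZVP//B3LYP-D3(BJ)/def2-SVP. For this saddle point the calculation gives a barrier in electronic energy above the separated molecules at ωB97M-V/def2-TZVP//B3LYP-D3(BJ)/def2-SVP in the gas phase that comes to 15.8 kcal/mol. On that height, the blind forecast of 14.0 kcal/mol for the barrier in electronic energy above the separated molecules at ωB97M-V/def2-TZVP//B3LYP-D3(BJ)/def2-SVP in the gas phase lies 1.8 kcal/mol under the calculated value and counts as a hit. The blind forecast of -55.0 kcal/mol for the reaction energy in electronic energy between the separate, relaxed molecules of the two sides at ωB97M-V/def2-TZVP//B3LYP-D3(BJ)/def2-SVP in the gas phase lies 4.5 kcal/mol over the calculated value.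

Now the other kinds of energy, one after another. Going from electronic energy to electronic energy with zero-point energy at B3LYP-D3(BJ)/def2-SVP in the gas phase raises the barrier, counted from the separated molecules, by 1.2 kcal/mol. With thermal terms, going from electronic energy to enthalpy at B3LYP-D3(BJ)/def2-SVP in the gas phase moves the barrier, counted from the separated molecules, by 0.3 kcal/mol, which counts as about the same. The next quantity is a barrier in free energy (harmonic, 1 atm) above the separated molecules at ωB97M-V/def2-TZVP//B3LYP-D3(BJ)/def2-SVP in the gas phase that comes to 30.1 kcal/mol. Treating the low modes after Grimme leads to a barrier in free energy (low modes after Grimme, 1 atm) above the separated molecules at ωB97M-V/def2-TZVP//B3LYP-D3(BJ)/def2-SVP in the gas phase that comes to 30.1 kcal/mol. The standard state of a free energy for dissolved species is a fixed reference concentration of each species, in place of a fixed reference pressure of a gas. At that reference the same saddle point has a barrier in free energy (harmonic, 1 M) above the separated molecules at ωB97M-V/def2-TZVP//B3LYP-D3(BJ)/def2-SVP in the gas phase that comes to 28.2 kcal/mol.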